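`CC/[CH:3]=[CH:5]/[O:8][CH2:6]/[CH:1]=[CH:2]\C>>CC[C@H:3]([C@@H:2](C)[CH:1]=[CH2:6])[CH:5]=[O:8]`

`CO/[CH:3]=[CH:5]/[O:8][CH2:6]/[CH:1]=[CH:2]\C>>CO[C@H:3]([C@@H:2](C)[CH:1]=[CH2:6])[CH:5]=[O:8]`

The two reactions drawn here belong to one class: read from left to right, each is a Claisen-type [3,3]-sigmatropic rearrangement of an allyl vinyl or allyl aryl ether, sulfide or amine.

The core is common to the ethyl member and the methoxy member: each molecule is an allyl vinyl ether. O8 is joined to C5 of the vinyl part, with C5 double-bonded to C3, and to C6 of the allyl part, with C6 attached to C1 and C1 double-bonded to C2. C2 bears a methyl group in both. In both reactions a new bond forms between C3 and C2, and the O8-C6 bond breaks. C5-O8 rises to a double bond, as does C6-C1, while C3-C5 and C1-C2 each drop to a single bond. The one group that is changed stands on C3, an atom that gains a bond: ethyl in the ethyl member, methoxy in the methoxy member. Each product is an aldehyde with C5 as its carbonyl carbon, and it carries a terminal alkene between C1 and C6.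

Which barrier is the lower is said only for gaps over 1.0 kcal/mol; a barrier means, for both members, the height above the reactant at its lowest located minimum; both media use one set of geometries, optimised in the gas phase; every barrier below is an electronic energy at B3LYP-D3(BJ)/def2-SVP. Each member's transition state is a boat; the chair paths are not compared here.

The ethyl member's barrier stands at 31.1 kcal/mol and the methoxy member's at 27.5 kcal/mol in the gas phase, a gap of 3.6 kcal/mol with the methoxy member as the lower.

In a conductor-like polarizable continuum model of acetonitrile, the ethyl member has a barrier of 29.4 kcal/mol and the methoxy member one of 26.1 kcal/mol: the two lie 3.3 kcal/mol apart, and the methoxy member has the lower barrier.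

With the change of medium the ethyl member's barrier moves by -1.7 kcal/mol and the methoxy member's by -1.4 kcal/mol; the gap, the methoxy member's barrier less the ethyl member's, goes from -3.6 kcal/mol to -3.3 kcal/mol: a move of 0.3 kcal/mol.

Taking the counted pairs of the class together, 1,479 pairs of 1,517 reactions, a single barrier moves by a median of 1.3 kcal/mol, the gap of a pair by a median of 0.4 kcal/mol, signs left aside; eight of ten gaps stay within 1.0 kcal/mol; where the gap is called in the gas phase, in 855 pairs, the order holds in the conductor-like model of acetonitrile in 730, turns in 1 and is too close to call in 124; this pair is one of those counted.

With a further pair of the class in view, the gap in the gas phase carries over to the conductor-like model of acetonitrile as it is, within 1.0 kcal/mol in eight cases of ten; a single barrier is another matter: its median move, 1.3 kcal/mol, is at least twice the gap's, 0.4 kcal/mol; these numbers leave aside how near the continuum model comes to the truth.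

The gap of this pair moves by 0.3 kcal/mol, which lies within the 1.0 kcal/mol that covers eight cases of ten; the order of the two holds, with the methoxy member the lower in the gas phase as in the conductor-like model of acetonitrile.

How often such an estimate holds was counted on some computed cases of the class; for further cases it may hold less often.

Outside that comparison, on the same geometries, the more reliable ωB97M-V/def2-TZVP gives gas-phase barriers of 37.5 kcal/mol for the ethyl member and 35.5 kcal/mol for the methoxy member.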